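`N#C[C:3]1=[CH:9][CH:2]=[CH:4]C1.FC(F)(F)[CH:8]=[O:6]>>N#C[C@@:3]12C[C@@H:4]([CH:2]=[CH:9]1)[O:6][C@H:8]2C(F)(F)F`

`N#C[C:3]1=[CH:9][CH:2]=[CH:4]C1.C[CH:8]=[O:6]>>C[C@@H:8]1[C@@:3]2(C#N)C[C@H:4]([CH:2]=[CH:9]2)[O:6]1`

The two reactions shown share their class: either one, taken from left to right as drawn, is a hetero-Diels-Alder reaction of a diene with a heterodienophile.

The single change between the two structures lies on C8: the trifluoromethyl member carries a trifluoromethyl group there, and the methyl member carries a methyl group. The left-hand side of each reaction holds two molecules. One appears in both members: a cyclopentadiene ring with a cyano group on C3. The other is an aldehyde with its carbonyl group between C8 and O6: trifluoroacetaldehyde in the trifluoromethyl member, acetaldehyde in the methyl member. The right-hand side of each reaction holds one bicyclic molecule. It has two bonds that the left-hand side lacks: C3-C8 forms and C4-O6 forms. A ring of six atoms closes through C3, C9, C2, C4, O6 and C8. The double bonds C3-C9, C2-C4 and C8-O6 are gone, and each drops to a single bond. C9-C2 rises to a double bond. The varied group stands directly on C8, an atom whose bonds change, on both sides of each reaction. On the left-hand side, C8 is the carbonyl carbon, doubly bonded to O6. On the right-hand side, C8 is bonded to C3 and singly bonded to O6, and the varied group stands next to both of these atoms' bonds.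

Which member has the lower, that is the more negative, reaction energy is said only for differences above 1.0 kcal/mol; reactants and products keep their gas-phase structures, and the solvent model is applied to these in a single-point calculation; either member's reaction energy is a difference between the separate, relaxed molecules of the two sides: right-hand side less left-hand side; the four reaction energies are electronic energies, computed at B3LYP-D3(BJ)/def2-SVP.

Taken in the gas phase, the reaction energy is -11.1 kcal/mol in the trifluoromethyl member's case and -4.1 kcal/mol in the methyl member's: the trifluoromethyl member is lower in reaction energy by 7.0 kcal/mol.

The reaction energies in a conductor-like polarizable continuum model of toluene are -10.3 kcal/mol (the trifluoromethyl member) and -2.3 kcal/mol (the methyl member): the trifluoromethyl member is lower in reaction energy by 8.0 kcal/mol.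

The methyl member's reaction energy less the trifluoromethyl member's equals the energy of an exchange on paper, in which the methyl member's reaction runs forwards and the trifluoromethyl member's backwards.

The trifluoromethyl member's reaction energy shifts by +0.8 kcal/mol between the gas phase and the conductor-like model of toluene; the methyl member's shifts by +1.8 kcal/mol; the difference reads +7.0 kcal/mol in the gas phase and +8.0 kcal/mol in the conductor-like model of toluene and so changes by 1.0 kcal/mol.

For this class the count runs over 479 pairs, which draw on 470 reactions: one reaction energy shifts by 1.1 kcal/mol and a pair's difference by 0.3 kcal/mol (median sizes); in eight pairs out of ten the difference changes by 0.7 kcal/mol at most; for the 337 pairs that can be ranked in the gas phase, the ranking in the conductor-like model of toluene is the same in 324, reversed in none and too close to call in 13; this pair is part of that count.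

In the case of one more pair from this class, the difference in the gas phase serves as the estimate in the conductor-like model of toluene, to within 0.7 kcal/mol eight times out of ten; in 324 of the 337 ranked pairs the lower member stays the same; one reaction energy alone shifts by 1.1 kcal/mol in the median, at least double the 0.3 kcal/mol of a difference; the 0.7 kcal/mol reflects how the differences scatter, not how accurate the continuum model is.

The rule, applied to this pair, misses by 1.0 kcal/mol, outside the 0.7 kcal/mol allowed; and the trifluoromethyl member keeps the lower reaction energy from the gas phase to the conductor-like model of toluene.

How often such an estimate holds was counted on some computed cases of the class; for further cases it may hold less often.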